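`[CH3:7][OH:5].C[C@H](c1ccoc1)[CH:6]=[O:3]>>[CH2:7]=[O:5].C[C@H](c1ccoc1)[CH2:6][OH:3]`

`[CH3:7][OH:5].CC(C)O[C@@H](C)[CH:6]=[O:3]>>[CH2:7]=[O:5].CC(C)O[C@@H](C)[CH2:6][OH:3]`

As drawn, from left to right, either reaction is an uncatalysed transfer of two hydrogens from an alcohol to a carbonyl group.

The single change between the two structures: the carbon next to the aldehyde carbon C6 carries a 3-furyl group in the 3-furyl member and an isopropoxy group in the isopropoxy member. That neighbouring carbon also bears a methyl group and a hydrogen, and it is a stereocentre. The 3-furyl group is a five-membered ring with one oxygen, attached through a ring carbon that is not adjacent to the oxygen. The isopropoxy group is attached through its oxygen. The changed group stands one carbon away from C6, on an atom that keeps all its bonds as drawn. The alcohol in both members is methanol, with H5 on O5 and H7 on C7. The carbonyl partner is an aldehyde with its double bond between C6 and O3. In both members H7-C6 forms and H7-C7 breaks, while H5-O3 forms and O5-H5 breaks. C7-O5 rises to a double bond, and C6-O3 drops to a single bond. The products are formaldehyde and a primary alcohol, with the former H7 on C6 and the former H5 on O3.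

Each structure is the one optimised at B3LYP-D3(BJ)/def2-SVP, whatever the level of its energy; two barriers that lie 1.0 kcal/mol or less apart count as too close to call; all barriers here are electronic energies in the gas phase; the two barriers have the same kind of zero: the separated molecules.

The barriers at B3LYP/def2-SVP are 25.8 kcal/mol for the 3-furyl member and 23.9 kcal/mol for the isopropoxy member; the gap is 1.9 kcal/mol, and the lower barrier is the isopropoxy member's.

At B3LYP-D3(BJ)/def2-SVP, the 3-furyl member has a barrier of 20.9 kcal/mol and the isopropoxy member one of 19.6 kcal/mol; the gap is 1.3 kcal/mol, and the lower barrier is the isopropoxy member's.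

With the change of level the 3-furyl member's barrier moves by -4.9 kcal/mol and the isopropoxy member's by -4.3 kcal/mol; the isopropoxy member's barrier less the 3-furyl member's makes a gap of -1.9 kcal/mol before the change and of -1.3 kcal/mol after, a move of 0.6 kcal/mol.

For the 250 pairs counted in this class, which 226 reactions make up, barriers move by 5.2 kcal/mol in the median, gaps by 0.6 kcal/mol, each taken without its sign; in eight of ten pairs the gap moves by 1.2 kcal/mol at most; among the 144 pairs with a called gap at B3LYP/def2-SVP the order is the same at B3LYP-D3(BJ)/def2-SVP for 111, the other way round for none and too close to call for 33; this pair is one of those counted.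

With a further pair of the class in view, the gap at B3LYP/def2-SVP carries over to B3LYP-D3(BJ)/def2-SVP as it is, within 1.2 kcal/mol in eight cases of ten; a single barrier is another matter: its median move, 5.2 kcal/mol, is at least twice the gap's, 0.6 kcal/mol; these numbers are on the change of level alone, not on how true either level is.

This pair's gap moves by 0.6 kcal/mol, within the allowance of 1.2 kcal/mol; and the order stands: the lower barrier is the isopropoxy member's at B3LYP/def2-SVP and at B3LYP-D3(BJ)/def2-SVP.

How often such an estimate holds was counted on some computed cases of the class; for further cases it may hold less often.

B3LYP-D3(BJ)/def2-SVP puts the barriers too low: on the same geometries ωB97M-V/def2-TZVP gives 29.8 kcal/mol for the 3-furyl member and 28.9 kcal/mol for the isopropoxy member.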